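`O=[C:8]1[C@@H:5]2[C:3](C(F)(F)F)=[CH:9][C@H:2]([O:11]1)[C:7](C(F)(F)F)=[CH:10]2>>O=[C:8]=[O:11].FC(F)(F)[c:3]1[cH:5][cH:10][c:7](C(F)(F)F)[cH:2][cH:9]1`

`CO[C:7]1=[CH:10][C@@H:5]2[C:8](=O)[O:11][C@H:2]1[CH:9]=[C:3]2C(F)(F)F>>O=[C:8]=[O:11].CO[c:7]1[cH:2][cH:9][c:3](C(F)(F)F)[cH:5][cH:10]1`

Read from left to right, both reactions drawn here are of one class: each is a retro-Diels-Alder loss of carbon dioxide from the bicyclic adduct of a 2-pyrone and an alkyne.

Both the trifluoromethyl member and the methoxy member start from the same bicyclic skeleton, with C5 and C2 as its bridgehead carbons, each carrying one hydrogen. Three bridges join these two atoms. One runs through the carbonyl carbon C8 and the ring oxygen O11: C5 is bonded to C8, C2 is bonded to O11, and C8 also carries the exocyclic carbonyl oxygen. Another runs through C3 and C9, which share a double bond, and the third through C10 and C7, which share the other double bond; C3 and C10 are attached to C5, while C9 and C7 are attached to C2. C3 carries a trifluoromethyl group in both reactants. Two bonds break, C5-C8 and C2-O11, and no new bond forms between separate atoms. C8 and O11 leave with the carbonyl oxygen as carbon dioxide, in which O11-C8 rises to a double bond. The carbons C2, C9, C3, C5, C10 and C7 remain as a benzene ring. The one group that is changed sits on C7: a trifluoromethyl group in the trifluoromethyl member, a methoxy group in the methoxy member. C7 is bonded to C2, one end of the breaking bond C2-O11, and is itself an end of neither breaking bond. The benzene product carries the groups of C3 and C7 para to each other: two trifluoromethyl groups in the trifluoromethyl member, a trifluoromethyl and a methoxy group in the methoxy member.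

Both media use one set of geometries, optimised in the gas phase; which barrier is the lower is said only for gaps over 1.0 kcal/mol; the zero of both barriers is the reactant at its lowest located minimum; electronic energy and the level B3LYP-D3(BJ)/def2-SVP apply to every barrier here.

In the gas phase, the trifluoromethyl member has a barrier of 16.1 kcal/mol and the methoxy member one of 17.6 kcal/mol; between the two lies a gap of 1.5 kcal/mol, the trifluoromethyl member being the lower.

In a conductor-like polarizable continuum model of acetonitrile one finds a barrier of 15.8 kcal/mol for the trifluoromethyl member and of 16.4 kcal/mol for the methoxy member; at 0.6 kcal/mol apart the two are too close to call.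

The change from the gas phase to the conductor-like model of acetonitrile moves the trifluoromethyl member's barrier by -0.3 kcal/mol and the methoxy member's by -1.2 kcal/mol: the gap (the methoxy member's barrier less the trifluoromethyl member's) goes from +1.5 kcal/mol to +0.6 kcal/mol and so moves by 0.9 kcal/mol.

Across 329 counted pairs of 247 reactions in this class, the same change of medium moves a barrier by 1.0 kcal/mol in the median and a pair's gap by 0.4 kcal/mol, sizes without sign; eight of ten gaps move by 0.7 kcal/mol or less; taken over the 129 pairs whose gap is called in the gas phase: the same order in the conductor-like model of acetonitrile in 109, the other order in none, too close to call in 20; this pair is one of those counted.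

As for a further pair of this class, what the gap is in the gas phase serves as the estimate in the conductor-like model of acetonitrile, and eight of ten stay within 0.7 kcal/mol of that; the barriers themselves move at least twice as far: 1.0 kcal/mol in the median against 0.4 kcal/mol; none of these numbers says how accurate the continuum model is.

With 0.9 kcal/mol, the move of this pair's gap lies beyond the allowance of 0.7 kcal/mol; the order of the two is called in the gas phase and too close to call in the conductor-like model of acetonitrile.

How often such an estimate holds was counted on some computed cases of the class; for further cases it may hold less often.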